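Let me read the drawing before anything else. The 3-cyanophenyl member runs as `F[C:2]([CH:3]=[CH2:5])=[CH2:8].N#Cc1cccc([CH:1]=[O:7])c1>>N#Cc1cccc([C@@H:1]2[CH2:8][C:2](F)=[CH:3][CH2:5][O:7]2)c1`. All four members use the same diene, `[CH2:5]=[CH:3][C:2](=[CH2:8])F`. Fluorine sits on C2. C2 is bonded to the methylene end C8 and to C3, and C3 is bonded to the other methylene end, C5. The second molecule is an aldehyde in every member. C1 is its carbonyl carbon and O7 its oxygen.

Which bonds must change? Two bonds form: C8-C1 and C5-O7. C1-O7 drops to a single bond. C8-C2 drops to a single bond. C3-C5 drops to a single bond. C2-C3 rises to a double bond. The reacting atoms form a ring of six: C1, C8, C2, C3, C5 and O7. Fluorine stays on C2.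

What differs? Only the group on C1. I go through them one at a time. The 3-cyanophenyl member brings `N#Cc1cccc([CH:1]=[O:7])c1`. A benzene ring is bonded to C1, and the cyano group stands with one ring carbon between it and the carbon that bears C1. The difluoromethyl member brings `[O:7]=[CH:1]C(F)F`. Here C1 carries a saturated carbon with two fluorines on it. The 2-chlorophenyl member brings `[O:7]=[CH:1]c1ccccc1Cl`. Again a benzene ring is bonded to C1, and chlorine sits on the ring carbon right beside the one that bears C1. The acetoxymethyl member brings `CC(=O)OC[CH:1]=[O:7]`. C1 carries a methylene group, and that methylene holds the single-bonded oxygen of the ester group.

I sort them into two pairs. In the 3-cyanophenyl and 2-chlorophenyl members a ring carbon is bonded to C1. In the difluoromethyl and acetoxymethyl members a saturated carbon is bonded to C1, and that carbon bears fluorine or oxygen.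

How high should each barrier be? From the structures one would expect the barrier to depend on how electron-poor and how accessible C1 is. The forecaster reasoned that the fluorine on C2 would make C8 mildly nucleophilic. The forecaster reasoned that the difluoromethyl group would pull hardest on the carbonyl and that no conjugation would have to be given up. The forecaster expected that this member would have the lowest barrier. The forecaster thought that the cyano group would act only through the ring; it also thought that conjugation with the ring would cost something at the transition state. The 3-cyanophenyl member should come second. The forecaster expected that the acetoxymethyl group would withdraw only weakly through its saturated carbon and that the lack of conjugation would still help. This member should come third. The forecaster argued that the 2-chlorophenyl ring would be conjugated and its chlorine only modestly withdrawing. The ortho position should also twist the ring and obstruct the approach. The forecaster expected that this member would have the highest barrier.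

Now I need numbers. Energies are given in electronic energy at ωB97M-V/def2-TZVP//B3LYP-D3(BJ)/def2-SVP in the gas phase and a barrier is counted from the separated molecules, unless something else is named. Each member's transition state is the exo one; the endo paths are not compared here. The blind forecast that the barriers would rise in the order the difluoromethyl member, the 3-cyanophenyl member, the acetoxymethyl member and the 2-chlorophenyl member holds as far as the calculation tells them apart: in rising order of the barrier in electronic energy above the separated molecules at ωB97M-V/def2-TZVP//B3LYP-D3(BJ)/def2-SVP in the gas phase: the difluoromethyl member, 18.4 kcal/mol; the 2-chlorophenyl member, 24.2 kcal/mol, and the acetoxymethyl member, 24.3 kcal/mol, and the 3-cyanophenyl member, 25.1 kcal/mol, about the same. Across the four I note a range of 6.7 kcal/mol between the lowest and the highest value of the barrier in electronic energy above the separated molecules at ωB97M-V/def2-TZVP//B3LYP-D3(BJ)/def2-SVP in the gas phase in the series.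

What else changes from member to member? I take one quantity at a time. The reaction energy comes up for me now. For the four ring closures, in rising order of the reaction energy in electronic energy between the separate, relaxed molecules of the two sides at ωB97M-V/def2-TZVP//B3LYP-D3(BJ)/def2-SVP in the gas phase: the difluoromethyl member, -33.5 kcal/mol; the acetoxymethyl member, -27.7 kcal/mol; the 2-chlorophenyl member, -26.4 kcal/mol; the 3-cyanophenyl member, -25.1 kcal/mol.

Next question: how long are the new bonds at the saddle point? I begin with the bond to oxygen. Across the members, in rising order of the length of C5-O7 at the transition state: the 2-chlorophenyl member, 1.96 Å, and the 3-cyanophenyl member, 1.97 Å, about the same; the acetoxymethyl member, 2.05 Å; the difluoromethyl member, 2.11 Å. Now the new bond between the two carbons. The optimised structures have a C8-C1 distance of 2.10 Å at the transition state of the 3-cyanophenyl member and a C8-C1 distance of 2.04 Å at the transition state of the difluoromethyl member. Then come a C8-C1 distance of 2.11 Å at the transition state of the 2-chlorophenyl member and a C8-C1 distance of 2.07 Å at the transition state of the acetoxymethyl member.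

Lengths are one view. Bond orders are another. The bond orders are of Wiberg's kind, in the IAO basis, at B3LYP-D3(BJ)/def2-SVP. How far has each new bond come? I start with the 3-cyanophenyl member. C8-C1 stands at 46% of its change in bond order at the transition state of the 3-cyanophenyl member, and C5-O7 stands at 40% of its change in bond order. The transition state of the 3-cyanophenyl member is central. The difluoromethyl member comes next. Here C8-C1 stands at 47% of its change in bond order at the transition state of the difluoromethyl member, and C5-O7 stands at 31% of its change in bond order. C8-C1 is further along than C5-O7 at the transition state of the difluoromethyl member, and the transition state of the difluoromethyl member is early. I turn to the 2-chlorophenyl member. C8-C1 stands at 46% of its change in bond order at the transition state of the 2-chlorophenyl member, and C5-O7 stands at 41% of its change in bond order. That leaves the acetoxymethyl member, where C8-C1 stands at 47% of its change in bond order at the transition state of the acetoxymethyl member, and C5-O7 stands at 35% of its change in bond order. For these two I close with the position of the saddle point: the transition state of the 2-chlorophenyl member is central, and the transition state of the acetoxymethyl member is central.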